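In `CCOC(=O)[C:4]1=[CH:1][CH:8]=[C:6](C)[CH2:3][S:7](=O)(=O)[CH2:10]1` the sulfur S7 carries two oxygens and two methylene groups, C3 and C10. C3 is bonded to C6, which bears a methyl group; C10 is bonded to C4, which bears the ethyl ester group. Neither C4 nor C6 carries a hydrogen. The step as drawn is `CCOC(=O)[C:4]1=[CH:1][CH:8]=[C:6](C)[CH2:3][S:7](=O)(=O)[CH2:10]1>>CCOC(=O)[C:4](/[CH:1]=[CH:8]\[C:6](C)=[CH2:3])=[CH2:10].O=[S:7]=O`. The step drawn here, read from left to right, is a cheletropic loss of sulfur dioxide from a 2,7-dihydrothiepine 1,1-dioxide to a hexa-1,3,5-triene whose middle double bond is cis along the chain.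

What makes up the ring of the reactant? Seven atoms close it: S7, C3, C6, C8, C1, C4 and C10. C1-C4 and C6-C8 are its carbon-carbon double bonds, and the single bond C8-C1 lies between them. C1 and C8 each carry one hydrogen.

What stands on the product side? There are two separate molecules, the triene `[CH2:3]=[C:6](C)/[CH:8]=[CH:1]\[C:4](=[CH2:10])C(=O)OCC` and sulfur dioxide `O=[S:7]=O`. The triene is an open chain of six carbons in the sequence C3, C6, C8, C1, C4, C10, with C3 and C10 as its methylene ends. In sulfur dioxide, S7 is bonded to its two oxygens and to no carbon.

Which bonds are gone? C3-S7 breaks and C10-S7 breaks.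

Which bonds are new? Between atoms that are unbonded in the reactant, none forms. The drawing instead changes bonds already present. C3-C6 rises to a double bond, C8-C1 rises to a double bond and C4-C10 rises to a double bond. C6-C8 drops to a single bond and C1-C4 drops to a single bond.

Only the level of the energy changes: the geometries are those of B3LYP-D3(BJ)/def2-SVP; reaction energies are differences between the separate, relaxed molecules of the two sides; the comparison is of electronic energies in the gas phase.

For this step the calculation gives a reaction energy of 22.4 kcal/mol at B3LYP-D3(BJ)/def2-SVP and of 28.0 kcal/mol at ωB97M-V/def2-TZVP; that is a shift of +5.6 kcal/mol.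

For this class (137 counted steps), the shift has a median of +7.2 kcal/mol, eight of ten from +5.3 kcal/mol to +8.6 kcal/mol; this step, one of those counted, lies inside that span.

As to a further step of the class, add 7.2 kcal/mol to its reaction energy at B3LYP-D3(BJ)/def2-SVP to estimate the one at ωB97M-V/def2-TZVP, give or take 1.9 kcal/mol (how far the span above reaches from its median); what the margin covers is the shift's spread among the counted steps, not the error of either level.

This step by the rule: 22.4 kcal/mol plus 7.2 kcal/mol comes to 29.6 kcal/mol; the calculation at ωB97M-V/def2-TZVP has 28.0 kcal/mol, 1.6 kcal/mol away, inside the margin.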